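Look at what is drawn: `C[Se:2]c1ccoc1.C[C:1](=[O:9])[O:6][OH:7]>>C[Se@:2](c1ccoc1)=[O:7].C[C:1]([OH:9])=[O:6]`. On Se2 sit a methyl group and a ring carbon. That ring has five atoms, one of them oxygen. In the partner, O7 carries H7 and is bonded to O6, and O6 sits on C1, which also bears O9 and a methyl group. What has to change? Se2-O7 forms, and so does H7-O9, while O7-H7 and O7-O6 break. C1-O9 drops to a single bond and O6-C1 rises to a double bond. As drawn, from left to right, this step is an oxidation of a selenide to the selenoxide by a peracid.

Here are your questions for today. How high is the saddle point of this step? And when you hear "the barrier", which number is meant once the kind of energy or the level changes?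

Every number needs a frame, and ours is the setting, unless another is named: electronic energy, ωB97M-V/def2-TZVP//B3LYP-D3(BJ)/def2-SVP, the gas phase, with a barrier measured from the complex of the two partners. The step faces a barrier of 19.4 kcal/mol above the complex of the two partners, in electronic energy at ωB97M-V/def2-TZVP//B3LYP-D3(BJ)/def2-SVP in the gas phase.

What happens beyond the bare electronic energy? With zero-point energy in the count, you reach a barrier of 18.5 kcal/mol above the complex of the two partners, in electronic energy with zero-point energy at ωB97M-V/def2-TZVP//B3LYP-D3(BJ)/def2-SVP in the gas phase. Enthalpy brings a barrier of 18.1 kcal/mol above the complex of the two partners, in enthalpy at ωB97M-V/def2-TZVP//B3LYP-D3(BJ)/def2-SVP in the gas phase. Going from electronic energy to enthalpy at B3LYP-D3(BJ)/def2-SVP in the gas phase lowers the barrier, counted from the complex of the two partners, by 1.3 kcal/mol. And free energy? The step stands at a barrier of 18.8 kcal/mol above the complex of the two partners, in free energy (harmonic, 1 atm) at ωB97M-V/def2-TZVP//B3LYP-D3(BJ)/def2-SVP in the gas phase. Change the treatment of the low modes and you read a barrier of 18.8 kcal/mol above the complex of the two partners, in free energy (low modes after Grimme, 1 atm) at ωB97M-V/def2-TZVP//B3LYP-D3(BJ)/def2-SVP in the gas phase. The standard state is the reference concentration of each dissolved species, the amount per volume to which its free energy is referred. Change that and the step shows a barrier of 18.8 kcal/mol above the complex of the two partners, in free energy (harmonic, 1 M) at ωB97M-V/def2-TZVP//B3LYP-D3(BJ)/def2-SVP in the gas phase. Make both changes and you land on a barrier of 18.8 kcal/mol above the complex of the two partners, in free energy (low modes after Grimme, 1 M) at ωB97M-V/def2-TZVP//B3LYP-D3(BJ)/def2-SVP in the gas phase. Going from electronic energy to free energy (low modes after Grimme, 1 M) at B3LYP-D3(BJ)/def2-SVP in the gas phase moves the barrier, counted from the complex of the two partners, by 0.6 kcal/mol: the two values count as about the same.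

Now keep the geometries and change the method. What does each method give? Keeping the structures of the saddle point and of the minima on both sides as B3LYP-D3(BJ)/def2-SVP gave them, the barrier in electronic energy above the complex of the two partners in the gas phase is 10.9 kcal/mol at B3LYP-D3(BJ)/def2-SVP, 9.7 kcal/mol at B3LYP-D3(BJ)/6-31G(d), 13.9 kcal/mol at PBE0-D3(BJ)/def2-SVP, 18.1 kcal/mol at ωB97X-D/def2-TZVP and 19.4 kcal/mol at ωB97M-V/def2-TZVP. How does each compare with the geometry's own level? Staying with one functional, in electronic energy in the gas phase, the change from B3LYP-D3(BJ)/def2-SVP to B3LYP-D3(BJ)/6-31G(d)//B3LYP-D3(BJ)/def2-SVP lowers the barrier, counted from the complex of the two partners, by 1.2 kcal/mol. Turn to another functional: in electronic energy in the gas phase, the change from B3LYP-D3(BJ)/def2-SVP to PBE0-D3(BJ)/def2-SVP//B3LYP-D3(BJ)/def2-SVP raises the barrier, counted from the complex of the two partners, by 3.0 kcal/mol. The remaining comparison runs the same way: in electronic energy in the gas phase, the change from B3LYP-D3(BJ)/def2-SVP to ωB97X-D/def2-TZVP//B3LYP-D3(BJ)/def2-SVP raises the barrier, counted from the complex of the two partners, by 7.2 kcal/mol.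

And where does the step lead? The path shows a reaction energy that comes to -37.0 kcal/mol between the minima at the two ends of the path, in electronic energy at B3LYP-D3(BJ)/def2-SVP in the gas phase. The step closes on a reaction energy that comes to -39.8 kcal/mol between the minima at the two ends of the path, in electronic energy at ωB97M-V/def2-TZVP//B3LYP-D3(BJ)/def2-SVP in the gas phase.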